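In `C[N:4]1[C:8](=[O:3])[C:9](=O)[C:1](Cl)=[C:7]1c1cccc(C(F)(F)F)c1>>C/[N:4]=[C:7](\c1cccc(C(F)(F)F)c1)[C:1](Cl)=[C:9]=O.[C-:8]#[O+:3]`, a methyl group sits on N4, O3 is double-bonded to C8, and C9 carries a carbonyl oxygen of its own. C1 bears a chlorine, and C7 bears a phenyl ring with a trifluoromethyl group at its meta position. As drawn, from left to right, this step is a loss of carbon monoxide from a pyrrole-2,3-dione to an imidoylketene.

The reactant is a single molecule built on a five-membered ring of one nitrogen and four carbons, with two carbonyl groups side by side in that ring. C8 is an amide carbon, bonded to N4, and C9 is a ketone carbon, bonded to C1. The ring's carbon-carbon double bond joins C1 and C7, and C7 is bonded to N4.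

The product side holds two molecules. One is carbon monoxide, made of C8 and O3, drawn with a triple bond, a formal negative charge on C8 and a formal positive charge on O3. The other is the open chain `C/[N:4]=[C:7](/[C:1](Cl)=[C:9]=O)c1cccc(C(F)(F)F)c1`, with its ketene unit running from C1 through C9 to the oxygen that C9 carried in the ring.

Two bonds break: N4-C8 and C8-C9. These are the two bonds that tie C8 into the ring, and the product side has no five-membered ring left. No bond appears between atoms that were apart in the reactant. N4-C7 rises to a double bond. C9-C1 rises to a double bond, and C1-C7 drops to a single bond. C8-O3 is drawn double on the left and triple on the right. In the open chain, C7 is an imine carbon joined to C1, and C1 is the ketene carbon that holds the chlorine.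

Each reaction energy is taken between the separate, relaxed molecules of the two sides; the comparison is of electronic energies in the gas phase; only the level of the energy changes: the geometries are those of B3LYP-D3(BJ)/def2-SVP. This step's reaction energy is 46.2 kcal/mol at B3LYP-D3(BJ)/def2-SVP and 35.8 kcal/mol at ωB97M-V/def2-TZVP; the shift is -10.4 kcal/mol. In this class, with 226 steps counted, the shift has its median at -10.5 kcal/mol; -11.2 kcal/mol to -9.6 kcal/mol holds eight of ten; this step, one of those counted, lies inside that span. With a further step of this class in hand, the class's rule gives its reaction energy at ωB97M-V/def2-TZVP as the one at B3LYP-D3(BJ)/def2-SVP less 10.5 kcal/mol, with a margin of 0.9 kcal/mol, that span's farthest reach from its median; that margin is on the change of level alone. This step by the rule: 46.2 kcal/mol less 10.5 kcal/mol comes to 35.7 kcal/mol; at ωB97M-V/def2-TZVP the calculation gives 35.8 kcal/mol, 0.1 kcal/mol away, inside the margin.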